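What can the drawing vouch for before any energy is known? The step is `C1C[C:3](=[CH2:5])[C:6]1=[CH2:1].Fc1cccc([CH:7]=[O:9])c1>>Fc1cccc([C@@H:7]2[CH2:1][C:6]3=[C:3](CC3)[CH2:5][O:9]2)c1`. C1 and C5 are methylene ends. C1 is double-bonded to C6 and C5 to C3, and C3 and C6 are neighbours in a four-membered ring. C7 is an aldehyde carbon, double-bonded to O9 and carrying one hydrogen and a benzene ring with a fluorine in the meta position.

The step drawn here, read from left to right, is a hetero-Diels-Alder reaction of a diene with a heterodienophile.

Which bonds have to change? C1-C7 and C5-O9 form, closing a six-membered ring of C7, C1, C6, C3, C5 and O9. C6-C3 rises to a double bond, while C1-C6, C3-C5 and C7-O9 each drop to a single bond.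

What might one foresee from this alone? The forecaster reasoned that an aldehyde without a Lewis acid would be a poor dienophile. It thought the meta fluorine would help only a little. The forecaster judged that the frontier orbital gap would be large. It expected the diene locked by its ring to lower the barrier somewhat. For the energy of the whole step, the forecaster reasoned that turning two pi bonds into two sigma bonds should release energy. It expected the loss of the strong carbon-oxygen pi bond to eat into that gain. It also expected the lost aryl conjugation and the double bond moved into the small ring to cost energy. The forecaster concluded that the reaction would be clearly exothermic but moderate.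

How high is the saddle point, then? A height needs a scale first: here the level is ωB97M-V/def2-TZVP//B3LYP-D3(BJ)/def2-SVP in the gas phase, energies are told in electronic energy and a barrier is measured from the separated molecules, save where something else is named. The calculation finds a barrier that comes to 23.9 kcal/mol above the separated molecules, in electronic energy at ωB97M-V/def2-TZVP//B3LYP-D3(BJ)/def2-SVP in the gas phase. The blind forecast of 27.0 kcal/mol for the barrier in electronic energy above the separated molecules at ωB97M-V/def2-TZVP//B3LYP-D3(BJ)/def2-SVP in the gas phase came out 3.1 kcal/mol too high.

Is that bare figure the one to quote? Counting zero-point energy gives a barrier that comes to 25.9 kcal/mol above the separated molecules, in electronic energy with zero-point energy at ωB97M-V/def2-TZVP//B3LYP-D3(BJ)/def2-SVP in the gas phase. What about heat? The enthalpy of activation is the heat that must be taken up at constant pressure to bring the separated molecules to the saddle point, vibrations and thermal motion included. For this step the calculation has a barrier that comes to 25.0 kcal/mol above the separated molecules, in enthalpy at ωB97M-V/def2-TZVP//B3LYP-D3(BJ)/def2-SVP in the gas phase.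

And the free energy? Here the computed saddle point stands at a barrier that comes to 39.4 kcal/mol above the separated molecules, in free energy (harmonic, 1 atm) at ωB97M-V/def2-TZVP//B3LYP-D3(BJ)/def2-SVP in the gas phase. How much hangs on the treatment of the low modes? That treatment yields a barrier that comes to 40.0 kcal/mol above the separated molecules, in free energy (low modes after Grimme, 1 atm) at ωB97M-V/def2-TZVP//B3LYP-D3(BJ)/def2-SVP in the gas phase. What of the standard state? Changing it gives a barrier that comes to 37.5 kcal/mol above the separated molecules, in free energy (harmonic, 1 M) at ωB97M-V/def2-TZVP//B3LYP-D3(BJ)/def2-SVP in the gas phase. The same change in the low-mode figure gives a barrier that comes to 38.1 kcal/mol above the separated molecules, in free energy (low modes after Grimme, 1 M) at ωB97M-V/def2-TZVP//B3LYP-D3(BJ)/def2-SVP in the gas phase.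

Where does the step lead? The step has a -20.9 kcal/mol reaction energy between the separate, relaxed molecules of the two sides, in electronic energy at ωB97M-V/def2-TZVP//B3LYP-D3(BJ)/def2-SVP in the gas phase. The blind forecast of -15.0 kcal/mol for the reaction energy in electronic energy between the separate, relaxed molecules of the two sides at ωB97M-V/def2-TZVP//B3LYP-D3(BJ)/def2-SVP in the gas phase came out 5.9 kcal/mol too high. The path has a -13.4 kcal/mol reaction energy between the minima at the two ends of the path, in electronic energy at ωB97M-V/def2-TZVP//B3LYP-D3(BJ)/def2-SVP in the gas phase. The path also has a -9.1 kcal/mol reaction energy between the minima at the two ends of the path, in electronic energy at B3LYP-D3(BJ)/def2-SVP in the gas phase.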